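Student: Here is the step, `O=[C:8]1[CH2:7][C@:1](c2ccccc2)(C2CCC2)[O:2]1>>O=[C:8]=[CH2:7].c1ccc([C:1](C2CCC2)=[O:2])cc1`. How high is the barrier for this ring to come apart, and what does the transition state look like?

Tutor: The forecaster reasoned that the groups on C1 would decide how charge is shared out as the ring opens. C1 bears a phenyl group and a cyclobutyl group, and it is bonded to O2. As C7-C1 stretched, positive character on C1 should be stabilised by the aryl ring, by the alkyl group and above all by a lone pair of O2. That lone pair was expected to start turning C1-O2 into the carbonyl group of the ketone. The negative character left on C7 would spread onto the carbonyl oxygen on C8. The forecaster concluded that C7-C1 should be far advanced in breaking at the transition state. It reasoned that O2-C8 would weaken only once the acyl carbon could relax toward the linear ketene. The forecaster expected that bond to be stretched only modestly and to lag behind C7-C1.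

The forecaster argued that losing a carbon-carbon single bond and an ester linkage would outweigh what the opening ring gives back. It judged ketene to be a high-energy product, and it expected the step to be strongly uphill. Help from the phenyl group and the oxygen should trim the cost somewhat. The forecaster inferred that one bond largely broken, the other partly broken and an uphill step should put the transition state in the middle of the path.

Now let us go through the calculation, and begin again with the drawing. As drawn, from left to right, this step is a [2+2] cycloreversion of a beta-lactone to a ketene and a carbonyl compound.

The ring of `O=[C:8]1[CH2:7][C@:1](c2ccccc2)(C2CCC2)[O:2]1` has four atoms: C1, O2, C8 and C7. C7 is a methylene carbon joined to C8 and C1. C8 carries the carbonyl oxygen and is bonded to O2. Two bonds break, C7-C1 and O2-C8. C7-C8 rises to a double bond, and C1-O2 rises to a double bond. The two pieces that leave are `C=C=O` and `O=C(c1ccccc1)C1CCC1`.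

Take the breaking bonds one at a time, starting with the carbon-carbon bond. The optimised structures have a C7-C1 distance of 1.55 Å at the reactant end of the path and a C7-C1 distance of 2.44 Å at the transition state. The forecast of 2.20 Å for C7-C1 is 0.24 Å shorter than the calculated value.

Now the carbon-oxygen bond of the ring. The same two structures have an O2-C8 distance of 1.37 Å at the reactant end of the path and an O2-C8 distance of 1.59 Å at the transition state. The forecast of 1.85 Å for O2-C8 is 0.26 Å longer than the calculated value.

What motion carries the molecule over the top? The saddle point has a single imaginary frequency of 370i cm-1, and of the stretching of the two breaking bonds in the imaginary mode, C7-C1 makes up 47%.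

Distances tell only part of the story, so we also ask how far each bond has changed electronically. By bond order is meant the Wiberg bond order in the IAO basis, by charge the IAO charge, at B3LYP-D3(BJ)/def2-SVP. The two ring bonds show a C7-C1 bond order of 0.27 at the transition state and an O2-C8 bond order of 0.64. Beside them stand a C7-C8 bond order of 1.37 and a C1-O2 bond order of 1.27. C7-C1 stands at 72% of its change in bond order, and O2-C8 stands at 39% of its change in bond order. On average the two breaking bonds stand at 56% of their change in bond order. The blind forecast that the transition state would be central holds: the transition state is central. Along the path C7-C1 changes before O2-C8, and along the path the bonds change in one stage.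

That leaves your question on height, and the energies come now. Unless something else is named, an energy here is an enthalpy at ωB97M-V/def2-TZVP on geometries from B3LYP-D3(BJ)/def2-SVP in the gas phase, and a barrier is counted from the minimum at the reactant end of the path. For the step as a whole, the calculation gives a reaction energy of 21.4 kcal/mol in enthalpy between the minima at the two ends of the path at ωB97M-V/def2-TZVP//B3LYP-D3(BJ)/def2-SVP in the gas phase.

Now the climb itself, taken with several functionals on the same structures. Across these levels, the barrier in enthalpy above the minimum at the reactant end of the path in the gas phase, always with the saddle point and the minima on both sides as optimised at B3LYP-D3(BJ)/def2-SVP, comes to 44.3 kcal/mol at B3LYP-D3(BJ)/def2-SVP, 44.7 kcal/mol at B3LYP/6-31G(d), 50.6 kcal/mol at PBE0-D3(BJ)/def2-SVP, 52.5 kcal/mol at ωB97X-D/6-311+G(d,p) and 51.7 kcal/mol at ωB97M-V/def2-TZVP. The blind forecast of 47.0 kcal/mol for the barrier in enthalpy above the minimum at the reactant end of the path at ωB97M-V/def2-TZVP//B3LYP-D3(BJ)/def2-SVP in the gas phase lies 4.7 kcal/mol under the calculated value.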